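How far apart do two levels of theory put the barrier of this step, and what do I allow for on a next step like it?

Begin with what sits on the reacting atoms as drawn. In the imine `C/[N:3]=[CH:2]/C`, C2 carries a methyl group and a hydrogen, and N3 carries a methyl group; in the ethene `N/[CH:6]=[CH:4]\N`, C4 and C6 each carry an amino group and a hydrogen. Written as one reaction, that is `C/[N:3]=[CH:2]/C.N/[CH:6]=[CH:4]\N>>C[N:3]1[CH:6](N)[CH:4](N)[CH:2]1C`. Sorted by what happens to the bonds, this step stands with steps that start from two molecules, from a public data set, recomputed alike, in which likewise a carbon-carbon bond forms, a carbon-nitrogen bond forms, a carbon-carbon double bond becomes a single bond and a carbon-nitrogen double bond becomes a single bond. The sorting looks at the changing bonds and at which of them share an atom, at nothing beyond in the molecules; the members hold up to 10 non-hydrogen atoms.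

Now take the step itself, one bond at a time. The imine brings its carbon-nitrogen double bond, C2-N3, and the ethene brings its carbon-carbon double bond, C4-C6. The imine carbon joins one ethene carbon: the new bond C2-C4 forms. The imine nitrogen joins the other ethene carbon: the new bond N3-C6 forms. C2-N3 drops to a single bond, and C4-C6 drops to a single bond. What is new in the product `C[CH:2]1[CH:4](N)[CH:6](N)[N:3]1C` is a four-membered ring with one nitrogen in it. The ring nitrogen N3 now bears three carbons, C6 is a carbon bonded to two nitrogens, and C4 stands between C6 and C2, with its amino group on it.

Both barriers are electronic energies in the gas phase, counted from the separated molecules, on geometries from B3LYP-D3(BJ)/def2-SVP. This step's barrier is 50.8 kcal/mol at M06-2X/def2-TZVP and 49.9 kcal/mol at ωB97M-V/def2-TZVP: it moves by -0.9 kcal/mol. Over 85 steps of the class, computed alike, that change has a median of -1.0 kcal/mol; its middle eight tenths run from -2.0 kcal/mol to -0.4 kcal/mol: this step lies inside that span. The barrier at ωB97M-V/def2-TZVP of a next step computed alike is estimated by its barrier at M06-2X/def2-TZVP with the class's median added, give or take 1.0 kcal/mol: of the steps counted, eight of ten or more bear that out. Left as it stands, this step's 50.8 kcal/mol at M06-2X/def2-TZVP lies 0.9 kcal/mol from its barrier at ωB97M-V/def2-TZVP; once the median is added the distance is 0.1 kcal/mol (the sum: 49.8 kcal/mol): within the allowance. This step belongs to the 85 steps counted.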